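Here is the problem as it is set. We have the step `C[C@:4]1(CO)[CH-:7][C@H:8]1[C:3](N)=[NH2+]>>C/[C:4](CO)=[CH:7]\[CH:8]=[C:3](N)N`, in which a three-membered carbon ring opens. How high is the barrier, and what is the C4-C8 distance at the transition state? On the convention: barriers are counted from the reactant as the data set optimised it on its own; unless something else is named they are given in electronic energy, in the gas phase, at B3LYP-D3/TZVP. Bond orders and charges are ours, at B3LYP-D3(BJ)/def2-SVP on the geometries of the RGD1 data set; the energies are that set's own, at B3LYP-D3/TZVP; the set assigned the saddle point to this reaction with a trained classifier, and it reports no path followed from it at a DFT level.

We read the drawing before anything else. The reactant `C[C@:4]1(CO)[CH-:7][C@H:8]1[C:3](N)=[NH2+]` holds a ring made of C4, C7 and C8. C4 carries a methyl group and a hydroxymethyl group, C7 carries the formal negative charge, and C8 is bonded to C3, the carbon of the positively charged group with two nitrogens. In the product `C/[C:4](=[CH:7]\[CH:8]=[C:3](N)N)CO` there is no ring and no formal charge. C4-C8 breaks. C4-C7 rises to a double bond, and C3-C8 rises to a double bond as well, while the double bond from C3 to nitrogen drops to a single bond. The reacting atoms at the saddle point form a ring of three atoms.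

What would one say from the structures alone? The forecaster reasoned that the lone pair on C7 should spread over the three ring carbons as C4-C8 stretches. It reasoned that the charge would then flow through C8 into the cationic group and neutralise it. The forecaster judged that opening the ring and cancelling the separated charges should leave the product much more stable than the reactant. From that pull it expected a transition state close to the reactant, with C4-C8 stretched only moderately. The forecaster argued that the cationic group should act as the sink for the arriving electrons, so that the barrier was expected to be low.

Now we ask the calculation, and we take the energy balance between the two sides as our opening question. The calculation gives a reaction energy of -63.8 kcal/mol in electronic energy at B3LYP-D3/TZVP in the gas phase (between the molecules of the two sides, each as the data set optimised it on its own). For the climb itself the calculation gives a barrier of 3.8 kcal/mol in electronic energy at B3LYP-D3/TZVP in the gas phase (above the reactant as the data set optimised it on its own). On the barrier: the blind forecast of 8.0 kcal/mol for the barrier in electronic energy at B3LYP-D3/TZVP in the gas phase (above the reactant as the data set optimised it on its own) lies 4.2 kcal/mol over the calculated value. For the way back the calculation gives a 67.6 kcal/mol reverse barrier in electronic energy at B3LYP-D3/TZVP in the gas phase (above the product as the data set optimised it on its own).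

Next we ask where the saddle point sits: the saddle point is early. The geometry there shows a C4-C8 distance of 1.81 Å at the transition state. On that distance: the forecast of 1.95 Å for C4-C8 is 0.14 Å longer than the calculated value and counts as a hit.

How far has the electronic change come in this one picture? A word on definitions: charges are IAO charges and bond orders are Wiberg bond orders in the IAO basis, at B3LYP-D3(BJ)/def2-SVP on the data set's geometries. The calculation finds a C4-C8 bond order of 0.52 at the transition state, and C4-C8 has made 34% of its change in bond order. The two neighbouring bonds show a C4-C7 bond order of 1.27 and a C3-C8 bond order of 1.39. For the two carbons of the breaking bond the calculation gives a charge of 0.13 e on C4 and a charge of -0.19 e on C8.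

In short: a barrier of 3.8 kcal/mol in electronic energy at B3LYP-D3/TZVP in the gas phase (above the reactant as the data set optimised it on its own); C4-C8 at 1.81 Å at the transition state.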